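Start with the structures, before any energy: `CC(=O)O[C:6]1=[C:2](C)[CH2:3][O:8][C:1](=O)[CH2:7]1>>CC(=O)O[C:6]([C:2](C)=[CH2:3])=[CH2:7].O=[C:1]=[O:8]`. The ring has six atoms: C6, C2, C3, O8, C1 and C7. C6 carries an acetoxy group and C2 carries a methyl group, and the ring double bond joins these two carbons. C3 is a methylene group bonded to the ring oxygen O8. C7 is a methylene group between C6 and the carbonyl carbon C1.

As drawn, from left to right, this step is a retro-hetero-Diels-Alder loss of carbon dioxide from a 3,6-dihydro-2-pyranone to a diene.

Now the bookkeeping. C7-C1 breaks, and C3-O8 breaks. C7-C6 rises to a double bond, and C2-C3 rises to a double bond. C6-C2 drops to a single bond, while O8-C1 rises to a double bond. Carbon dioxide leaves, and the acetoxy and methyl groups end up on the diene.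

The forecaster reasoned that the acetoxy group would stabilize the forming diene. It thought the methyl group would stabilize the new double bond at C2-C3. The forecaster judged that neither group would be strongly activating. The forecaster thought that carbon dioxide would be a poor partner in the forward addition. It reasoned that the two bonds to the diene would be weak beside the strong carbon-oxygen double bonds of carbon dioxide. For the overall balance, the forecaster reasoned that a stable carbon dioxide molecule and a conjugated diene would offset the lost carbon-carbon and carbon-oxygen single bonds. The forecaster expected the balance to tip toward the products.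

Now the energies. What follows is electronic energy at ωB97M-V/def2-TZVP on geometries from B3LYP-D3(BJ)/def2-SVP in the gas phase wherever nothing else is named, with each barrier counted from the reactant at its lowest located minimum.

How high is the climb? The calculation gives the step a barrier of 44.5 kcal/mol in electronic energy above the reactant at its lowest located minimum at ωB97M-V/def2-TZVP//B3LYP-D3(BJ)/def2-SVP in the gas phase. The blind forecast of 46.0 kcal/mol for the barrier in electronic energy above the reactant at its lowest located minimum at ωB97M-V/def2-TZVP//B3LYP-D3(BJ)/def2-SVP in the gas phase came out 1.5 kcal/mol too high, which counts as a hit.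

Next, the same saddle point across the levels. On the geometries optimised at B3LYP-D3(BJ)/def2-SVP, the saddle point's and those of the minima on both sides, the barrier in electronic energy above the reactant at its lowest located minimum in the gas phase comes to 39.4 kcal/mol at B3LYP-D3(BJ)/def2-SVP, 44.9 kcal/mol at M06-2X/6-311+G(d,p), 46.2 kcal/mol at M06-2X/def2-TZVP, 42.0 kcal/mol at PBE0-D3(BJ)/def2-TZVP and 44.5 kcal/mol at ωB97M-V/def2-TZVP.

Each level also has its shift against the level of the geometries. In electronic energy in the gas phase, the change from B3LYP-D3(BJ)/def2-SVP to M06-2X/6-311+G(d,p)//B3LYP-D3(BJ)/def2-SVP raises the barrier, counted from the reactant at its lowest located minimum, by 5.6 kcal/mol. Then, in electronic energy in the gas phase, the change from B3LYP-D3(BJ)/def2-SVP to M06-2X/def2-TZVP//B3LYP-D3(BJ)/def2-SVP raises the barrier, counted from the reactant at its lowest located minimum, by 6.8 kcal/mol. And in electronic energy in the gas phase, the change from B3LYP-D3(BJ)/def2-SVP to PBE0-D3(BJ)/def2-TZVP//B3LYP-D3(BJ)/def2-SVP raises the barrier, counted from the reactant at its lowest located minimum, by 2.6 kcal/mol.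

Where does the step lead? The path closes with a -0.2 kcal/mol reaction energy in electronic energy between the minima at the two ends of the path at ωB97M-V/def2-TZVP//B3LYP-D3(BJ)/def2-SVP in the gas phase. Beside it stands a -0.3 kcal/mol reaction energy in electronic energy between the minima at the two ends of the path at B3LYP-D3(BJ)/def2-SVP in the gas phase. Then comes a 2.9 kcal/mol reaction energy in electronic energy between the separate, relaxed molecules of the two sides at ωB97M-V/def2-TZVP//B3LYP-D3(BJ)/def2-SVP in the gas phase. The blind forecast of -3.0 kcal/mol for the reaction energy in electronic energy between the separate, relaxed molecules of the two sides at ωB97M-V/def2-TZVP//B3LYP-D3(BJ)/def2-SVP in the gas phase came out 5.9 kcal/mol too low.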